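On seeing `O([C@H]1C2C(=O)N(C(C=2O[C@@H:9]([C@:3]1([O:1][C:4](=[O:6])C)C)CCCCC)=C)OC)C(C)=O>>[C@H]1([C:3](=[C:9](CCCCC)OC2C(N(OC)C(=O)C1=2)=C)C)OC(C)=O.[O:1]=[C:4](C)[OH:6]`, the forecaster thought of the acetate on C3 leaving as acetic acid through a cyclic transition state. The reaction is a loss of acetic acid from an acetate.

Read the drawing bond by bond, as you would any scheme. In the reactant, C3 carries a methyl group and the acetate, and its neighbour C9 carries a pentyl chain, H9 and the ring oxygen. Two bonds break, C3-O1 and C9-H9, and one forms, O6-H9. C3-C9 turns into a double bond in the product. Within the acetate, O1-C4 rises to a double bond and C4-O6 becomes single, and O6 carries the former H9 in the acetic acid.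

The forecaster reasoned that the tertiary centre at C3 should favour ionic character and ease the barrier. The forecaster argued that the ring oxygen on C9 should oppose positive charge at C3 and that its lone pair should give limited help. The forecaster judged that the neighbouring acetoxy group should disfavour that charge as well. These effects should keep the barrier near or slightly below that of a simple tertiary acetate. For the shape, the forecaster inferred from the tertiary centre that cleavage of C3-O1 should be late and the bond clearly stretched. The hydrogen should sit roughly between C9 and O6 but closer to carbon, since the forecaster expected its transfer to come after the cleavage.

Now for the calculation. A neural network potential named OrbMol v2 gave energies and coordinates. The potential approximates ωB97M-V with def2-TZVPD. The electronic energies were corrected by a small network taught on related steps at the potential's target DFT level. For the numbers, the scale is gas-phase electronic energy, from the minimum at the start of the path.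

This step carries a barrier of 52.8 kcal/mol. On that height, the blind forecast of 39.0 kcal/mol for the barrier proved 13.8 kcal/mol too low. The overall balance is an energy of reaction of -0.6 kcal/mol from start to end of the path, with the products together as one complex. One starting conformer underlies the barrier.

Next, the geometry of the saddle point. Wiberg bond orders stem from GFN2-xTB. The acetate carbon shows a C4-O6 bond order of 1.39 at the saddle and an O1-C4 bond order of 1.51. Between the two ring carbons, the computation gives a C3-C9 bond order of 1.30. The new bond to hydrogen comes out with an O6-H9 bond order of 0.35 and O6-H9 measuring 1.33 Å in the transition state. The acetic acid has O6-H9 of length 0.98 Å at the path's product end.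

Now the bond to the acetate oxygen. The computed reactant has C3-O1 of length 1.45 Å at the start of the path. The saddle point shows a C3-O1 bond order of 0.28 at the saddle point, alongside C3-O1 measuring 2.08 Å at the saddle point. For this bond, the guess of 2.25 Å for C3-O1 ended up 0.17 Å too long.

That leaves the bond to the hydrogen on the ring carbon. The computed reactant has C9-H9 of length 1.09 Å in the path's first minimum. The saddle point shows a C9-H9 bond order of 0.46 at the saddle, alongside C9-H9 measuring 1.29 Å in the transition structure. The guess of 1.27 Å for C9-H9 ended up 0.02 Å too short. Zero-point energy is missing from the electronic energies, while a hydrogen moves in this step. A hydrogen bond that is not drawn joins the former H9 to an ester oxygen at the end.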